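The fluoro member: `O=[C:4]1[CH2:6][CH2:7][C@@H:1]1F>>O=[C:4]=[CH2:6].F[CH:1]=[CH2:7]`. The cyanomethyl member: `N#CC[C@@H:1]1[CH2:7][CH2:6][C:4]1=O>>N#CC[CH:1]=[CH2:7].O=[C:4]=[CH2:6]`. The two reactions shown share their class: either one, taken from left to right as drawn, is a [2+2] cycloreversion of a cyclobutanone to a ketene and an alkene.

The single change between the two reactions is the group on C1: a fluorine atom in the fluoro member, a cyanomethyl group in the cyanomethyl member. On the left-hand side of each reaction stands one molecule, a cyclobutanone with C4 as its carbonyl carbon. On the right-hand side stand two molecules, the ketene and an alkene that carries the group. For both members, C6-C7 breaks and C1-C4 breaks. C4-C6 rises to a double bond in the ketene, and C1-C7 rises to a double bond in the alkene. The group therefore sits on an atom whose bonds change, on each side: C1 is a ring carbon on the left and an alkene carbon on the right. The fluorine atom is bonded to C1 directly, the cyanomethyl group through its methylene carbon, which bears the cyano group.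

Either member's reaction energy is a difference between the separate, relaxed molecules of the two sides: right-hand side less left-hand side; the four numbers rest on the structures optimised at B3LYP-D3(BJ)/def2-SVP, on which the harmonic frequencies are computed at the same level; two reaction energies within 1.0 kcal/mol of each other are too close to call; otherwise the more negative one is named as the lower; the reaction energies compared come from the single level B3LYP-D3(BJ)/def2-SVP, for the gas phase; each free energy is that of ideal gases at 1 atm and 298.15 K; two product molecules have more free motion than the one reactant had, and only the free energy counts that gain of entropy. The reaction energies in electronic energy are 23.5 kcal/mol (the fluoro member) and 27.6 kcal/mol (the cyanomethyl member): the fluoro member is lower in reaction energy by 4.1 kcal/mol. The fluoro member's reaction energy in free energy amounts to 7.0 kcal/mol, the cyanomethyl member's to 11.1 kcal/mol, so that the fluoro member lies 4.1 kcal/mol lower. On paper, the cyanomethyl member's reaction forwards and the fluoro member's backwards add up to an exchange, whose energy is the cyanomethyl member's reaction energy less the fluoro member's. The shifts from electronic energy to free energy are -16.5 kcal/mol (the fluoro member) and -16.5 kcal/mol (the cyanomethyl member): the difference stays at +4.1 kcal/mol, the same to the tenth. The count for this class covers 49 pairs built from 48 reactions: the median shift of a reaction energy is 16.2 kcal/mol in size, the median change of a difference 0.4 kcal/mol; eight in ten differences change by 0.7 kcal/mol or less; ranking is possible in electronic energy for 38 pairs: in free energy the ranking comes out the same in 38, opposite in none, too close to call in none; this pair was itself counted. For one more pair from the class, take the difference in free energy to be its value in electronic energy: within 0.7 kcal/mol of that value eight times out of ten; the lower member stays the lower in 38 of 38 pairs that can be ranked; one reaction energy alone shifts by 16.2 kcal/mol in the median, at least double the 0.4 kcal/mol of a difference; what is measured is the change of the kind of energy, not the error of the harmonic treatment. In this pair the difference is the same to the tenth at both settings, within the rule's 0.7 kcal/mol; the ranking is the same both times: the fluoro member lies lower in electronic energy and in free energy.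

How often such an estimate holds was counted on some computed cases of the class; for further cases it may hold less often.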